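The cyanomethyl member: `N#CC/[CH:7]=[CH:2]/[CH2:1][B:4](Cl)Cl>>N#CC[C@H:7]([CH:2]=[CH2:1])[B:4](Cl)Cl`

The 4-chlorophenyl member: `Clc1ccc(/[CH:7]=[CH:2]/[CH2:1][B:4](Cl)Cl)cc1>>Clc1ccc([C@H:7]([B:4](Cl)Cl)[CH:2]=[CH2:1])cc1`

The two reactions drawn here belong to one class: read from left to right, each is a 1,3-borotropic shift of an allylboron compound.

What stays the same in both: a chain of three carbons, C1, C2 and C7, with boron B4 on the methylene end, C1. B4 carries two chlorines, and they stay on it throughout. C2 and C7 share the double bond, and C1 and C2 are joined by a single bond.

In both members, B4-C7 forms and B4-C1 breaks, so boron ends on the opposite end of the chain. C1-C2 rises to a double bond and C2-C7 drops to a single bond.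

The one group that differs stands on C7, an atom that gains a bond. In the cyanomethyl member it is a methylene carrying a cyano group. In the 4-chlorophenyl member it is a phenyl ring bonded directly to C7, with chlorine on the ring position para to that link.

Products: each is an isomer of its reactant and again an allylboron compound. C1 and C2 now make a terminal vinyl group. C7 is a stereocentre holding hydrogen, the varied group, B4 and C2.

All barriers here are electronic energies in the gas phase; a barrier means, for both members, the height above the reactant at its lowest located minimum; no structure is optimised anew for either level: the geometries are those of B3LYP-D3(BJ)/def2-SVP; a gap is called only where it is larger than 1.0 kcal/mol.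

At B3LYP/def2-SVP, the cyanomethyl member has a barrier of 27.1 kcal/mol and the 4-chlorophenyl member one of 28.7 kcal/mol; the cyanomethyl member's is the lower by 1.6 kcal/mol.

At B3LYP-D3(BJ)/def2-SVP the barrier is 24.7 kcal/mol for the cyanomethyl member and 26.1 kcal/mol for the 4-chlorophenyl member: the cyanomethyl member has the lower barrier, by 1.4 kcal/mol.

With the change of level the cyanomethyl member's barrier moves by -2.4 kcal/mol and the 4-chlorophenyl member's by -2.6 kcal/mol; the 4-chlorophenyl member's barrier less the cyanomethyl member's makes a gap of +1.6 kcal/mol before the change and of +1.4 kcal/mol after, a move of 0.2 kcal/mol.

For the 130 pairs counted in this class, which 95 reactions make up, the sizes of the moves have these medians: 2.5 kcal/mol for a barrier, 0.6 kcal/mol for a gap; for eight of ten gaps the move is 1.1 kcal/mol or less; among the 90 pairs with a called gap at B3LYP/def2-SVP the order is the same at B3LYP-D3(BJ)/def2-SVP for 83, the other way round for none and too close to call for 7; this pair is among those counted.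

Where a further pair of the class comes in, the estimate of the gap at B3LYP-D3(BJ)/def2-SVP is the gap at B3LYP/def2-SVP, to within 1.1 kcal/mol in eight cases of ten; a single barrier is another matter: its median move, 2.5 kcal/mol, is at least twice the gap's, 0.6 kcal/mol; these numbers are on the change of level alone, not on how true either level is.

The gap of this pair moves by 0.2 kcal/mol, which lies within the 1.1 kcal/mol that covers eight cases of ten; the pair's order holds: the cyanomethyl member has the lower barrier at B3LYP/def2-SVP and at B3LYP-D3(BJ)/def2-SVP.

How often such an estimate holds was counted on some computed cases of the class; for further cases it may hold less often.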